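Draw the two substrates and the reacting end is identical. The cyclopropyl member reacts as `C[CH2:8][S:2][S@:5](C1CC1)=[O:7]>>C[CH:8]=[S:2].C1CC1[S:5][OH:7]`. The other member starts from `C[CH2:8][S:2][S@@:5](=[O:7])c1cc(F)cc(F)c1`, with a 3,5-difluorophenyl group in the same place. Reading along the chain, C8 is the methylene carbon of an ethyl group and carries H8. C8 is bonded to S2, S2 is bonded to S5, and S5 carries the oxygen O7 as a double bond. H8-O7 forms, H8-C8 breaks and S2-S5 breaks, while C8-S2 rises to a double bond and S5-O7 drops to a single bond. At the transition state the reacting atoms H8, C8, S2, S5 and O7 form a ring of five atoms. The one group we changed stands directly on S5, an atom that loses a bond in this step.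

From the structures alone, the forecaster reasoned that two demands should matter at the transition state. O7 would need to be basic enough to take H8. S5 would have to depart with O7 as a sulfenic acid carrying negative character. The forecaster judged this second demand to be the larger one. It thought the 3,5-difluorophenyl group would pull electrons away through induction and make S5 a better leaving group. The cyclopropyl group was thought to be a mild donor that would leave the departing fragment less stabilised. The forecaster expected the 3,5-difluorophenyl member to have the lower barrier. It reasoned that the leaving-group effect would outweigh a slight loss of basicity at O7. The forecaster guessed the size of the gap as well.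

What follows is electronic energy at ωB97M-V/def2-TZVP on geometries from B3LYP-D3(BJ)/def2-SVP in the gas phase, with each barrier counted from the reactant at its lowest located minimum, wherever nothing else is named. The blind forecast that the 3,5-difluorophenyl member would have the lower barrier holds: the barrier in electronic energy above the reactant at its lowest located minimum at ωB97M-V/def2-TZVP//B3LYP-D3(BJ)/def2-SVP in the gas phase for the cyclopropyl member, 31.4 kcal/mol, is higher than that for the 3,5-difluorophenyl member, 29.2 kcal/mol. On the size of the gap, the blind forecast of 2.5 kcal/mol for the gap by which the 3,5-difluorophenyl member would lie below the other, both barriers taken in electronic energy above the reactant at its lowest located minimum at ωB97M-V/def2-TZVP//B3LYP-D3(BJ)/def2-SVP in the gas phase, came out 0.3 kcal/mol too large, which counts as a hit. The barrier in electronic energy above the reactant at its lowest located minimum at ωB97M-V/def2-TZVP//B3LYP-D3(BJ)/def2-SVP in the gas phase of the 3,5-difluorophenyl member lies 2.2 kcal/mol below that of the cyclopropyl member.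

Now to the transition state of each member. The bond orders are of Wiberg's kind, in the IAO basis, at B3LYP-D3(BJ)/def2-SVP. The transition state is central in both members. The changed group sits on S5, and S2-S5 is the bond to ask about. At the transition state of the 3,5-difluorophenyl member, H8-O7, H8-C8 and S2-S5 are about equally far along. The other question is the transfer of H8 from C8 to O7. At the transition state of the cyclopropyl member, H8-C8 and H8-O7 are about equally far along. Side by side, the two members are about the same in the mean share of their change in bond order that the three forming and breaking bonds have made, the share of its change in bond order that H8-O7 has made, the share of its change in bond order that H8-C8 has made, the share of its change in bond order that S2-S5 has made and the synchronicity, all at the transition state.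

The step ends at the thioaldehyde `CC=S`, with `OSC1CC1` from one member and `OSc1cc(F)cc(F)c1` from the other. The reaction energy in electronic energy between the separate, relaxed molecules of the two sides at ωB97M-V/def2-TZVP//B3LYP-D3(BJ)/def2-SVP in the gas phase for the cyclopropyl member, 21.8 kcal/mol, is higher than that for the 3,5-difluorophenyl member, 19.2 kcal/mol. For the barriers once more, the barrier in electronic energy above the reactant at its lowest located minimum at B3LYP-D3(BJ)/def2-SVP in the gas phase for the cyclopropyl member, 18.7 kcal/mol, is higher than that for the 3,5-difluorophenyl member, 17.4 kcal/mol.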